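`C/[N+:9]([CH2-:5])=[CH:4]/C#N.COC[CH:2]=[CH2:7]>>COC[C@H:2]1[CH2:5][N:9](C)[C@H:4](C#N)[CH2:7]1`

`C/[N+:9]([CH2-:5])=[CH:4]/C#N.C[CH:2]=[CH2:7]>>C[N:9]1[CH2:5][C@@H:2](C)[CH2:7][C@@H:4]1C#N`

The pair shown is made of two reactions of a single class: from left to right as drawn, a 1,3-dipolar cycloaddition of an azomethine ylide to an alkene each time.

The methoxymethyl member and the methyl member start from the same azomethine ylide, `C/[N+:9]([CH2-:5])=[CH:4]/C#N`, in which N9 carries the positive formal charge, C5 is the negatively charged methylene end and C4 bears the cyano group. Its partner on the left-hand side is the alkene `COC[CH:2]=[CH2:7]` in the methoxymethyl member and the alkene `C[CH:2]=[CH2:7]` in the methyl member; in each, a terminal methylene carbon, C7, is doubly bonded to C2. The right-hand side is `COC[C@H:2]1[CH2:5][N:9](C)[C@H:4](C#N)[CH2:7]1` for the methoxymethyl member and `C[N:9]1[CH2:5][C@@H:2](C)[CH2:7][C@@H:4]1C#N` for the methyl member. Each of these is a single molecule built on a five-membered ring holding one nitrogen atom. The new bonds on the right-hand side are C4-C7 and C5-C2, and they close that ring. C7-C2 drops to a single bond. The carbon-nitrogen double bond of the ylide is gone, a single bond standing in its place, and the two formal charges are gone as well. The one group that is changed is the substituent on C2: a methoxymethyl group in the methoxymethyl member, a methyl group in the methyl member. C2 is itself an atom whose bonds change, and the group stands directly on it on both sides of each reaction. In the methoxymethyl member, one methylene carbon separates the group's oxygen atom from C2.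

Structures are not part of the comparison: reactants and products are the gas-phase ones in both media; lower means further towards the negative; at 1.0 kcal/mol or less apart, two reaction energies are too close to call; for both members the reaction energy is taken between the separate, relaxed molecules of the two sides, right-hand side less left-hand side; only the medium changes; the reaction energies stay electronic and at B3LYP-D3(BJ)/def2-SVP.

In the gas phase, -59.7 kcal/mol is computed as the reaction energy of the methoxymethyl member, -56.6 kcal/mol as that of the methyl member, so that the methoxymethyl member lies 3.1 kcal/mol lower.

In a conductor-like polarizable continuum model of toluene the methoxymethyl member shows a reaction energy of -57.0 kcal/mol, the methyl member one of -54.1 kcal/mol; the two differ by 2.9 kcal/mol, with the methoxymethyl member the lower.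

The difference, the methyl member's reaction energy less the methoxymethyl member's, is what a formal exchange would cost or give: the methyl member's reaction forwards together with the methoxymethyl member's backwards.

The methoxymethyl member's reaction energy shifts by +2.7 kcal/mol between the gas phase and the conductor-like model of toluene; the methyl member's shifts by +2.5 kcal/mol; the difference reads +3.1 kcal/mol in the gas phase and +2.9 kcal/mol in the conductor-like model of toluene and so changes by 0.2 kcal/mol.

For 381 pairs from 354 reactions of the class, a pair's difference changes by a median of 0.3 kcal/mol, against 2.3 kcal/mol for a reaction energy alone, both as sizes; in eight pairs out of ten the change is 0.5 kcal/mol or less; for the 298 pairs that can be ranked in the gas phase, the ranking in the conductor-like model of toluene is the same in 288, reversed in none and too close to call in 10; that count includes this pair.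

If a further pair from the class is to be judged, the difference in the conductor-like model of toluene can be put equal to the one in the gas phase, a rule that is off by 0.5 kcal/mol or less eight times out of ten; in 288 of the 298 ranked pairs the lower member stays the same; single reaction energies are shifted at least twice as much, 2.3 kcal/mol against 0.3 kcal/mol in the median; agreement between the two settings is counted; the accuracy of the continuum model is a separate matter.

In this pair the difference changes by 0.2 kcal/mol, within the rule's 0.5 kcal/mol; the methoxymethyl member stays the lower member, in the gas phase and in the conductor-like model of toluene.

How often such an estimate holds was counted on some computed cases of the class; for further cases it may hold less often.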